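Question: which bonds change in the step `CC(=O)OC[C:2]#[N+:1][N-:9][C:8](C)=[O:3]>>CC(=O)OC[c:2]1[o:3][c:8](C)[n:9][n:1]1`, and how high is its barrier?

As drawn, C2 carries an acetoxymethyl group and is joined to N1 by a triple bond. N1 bears a formal positive charge and is bonded to N9, which bears a formal negative charge. N9 carries an acetyl group: its carbonyl carbon is C8, which holds a methyl group and a double bond to the carbonyl oxygen O3. The step drawn here, read from left to right, is a ring closure of an N-acyl nitrile imine to a 1,3,4-oxadiazole.

In the reactant `C[C:8](=[O:3])[N-:9][N+:1]#[C:2]COC(C)=O`, the atoms C2, N1, N9, C8 and O3 form an open chain of five atoms with C2 and O3 at its two ends, so joining those ends closes a ring. The one bond that forms is C2-O3, and no bond breaks. Three bonds change their order as drawn. C2-N1 drops to a double bond. C8-O3 drops to a single bond. N9-C8 rises to a double bond. The methylene group on C2 and the methyl group on C8 have no bond that changes, and none of the bonds of the ester changes either.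

The product `CC(=O)OC[c:2]1[n:1][n:9][c:8](C)[o:3]1` holds a new five-membered ring in which O3 links C2 and C8, and N1 and N9 are bonded to each other. C2 bears the acetoxymethyl group, C8 bears the methyl group, and N1 and N9 carry no formal charge.

On geometries from B3LYP-D3(BJ)/def2-SVP throughout: electronic energies in the gas phase, with barriers from the reactant at its lowest located minimum. From B3LYP-D3(BJ)/def2-SVP to ωB97M-V/def2-TZVP this step's barrier goes from 6.2 kcal/mol to 4.1 kcal/mol: by -2.1 kcal/mol. The 97 steps of its class computed alike show -1.6 kcal/mol in the median for that change, eight of ten between -2.3 kcal/mol and -1.4 kcal/mol: this step lies inside that span. In eight of ten or more of these steps the class's median, added to the barrier at B3LYP-D3(BJ)/def2-SVP, gave the barrier at ωB97M-V/def2-TZVP to within 0.7 kcal/mol: on a next step of the class computed alike allow for that much. On this step itself 6.2 kcal/mol with the median added gives 4.6 kcal/mol, 0.5 kcal/mol from the 4.1 kcal/mol at ωB97M-V/def2-TZVP: within that allowance; taken as it is, the barrier at B3LYP-D3(BJ)/def2-SVP misses that at ωB97M-V/def2-TZVP by 2.1 kcal/mol; this step is one of the 97 steps counted.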